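`C[Si](C)(C)[C@H:5]1[CH:9]=[C:2](C(F)(F)F)[O:6]1>>C[Si](C)(C)/[CH:5]=[CH:9]/[C:2](C(F)(F)F)=[O:6]`

`N#C[C@@H:5]1[CH:9]=[C:2](C(F)(F)F)[O:6]1>>N#C/[CH:5]=[CH:9]/[C:2](C(F)(F)F)=[O:6]`

As drawn, from left to right, either reaction is a four-electron ring opening of a 2H-oxete.

Same in both reactions: the reactant is a four-membered ring of three carbons and one oxygen, holding one carbon-carbon double bond. Going round it, C5 is the saturated ring carbon, with one hydrogen and the varied group, and it is bonded to O6 and to C9. C9 carries one hydrogen and is double-bonded to C2. C2 carries a trifluoromethyl group and closes the ring through O6. The bond changes are shared too. O6-C5 breaks, and no bond forms between atoms that were unbonded. O6-C2 rises to a double bond, C9-C5 rises to a double bond, and C2-C9 drops to a single bond. The one group changed is the substituent on C5: the trimethylsilyl member has a trimethylsilyl group there, attached through silicon, and the cyano member has a cyano group, attached through its carbon. That group sits directly on a reacting atom, the ring carbon whose bond to O6 is lost. Each product is an open chain: a trifluoromethyl ketone with C2 as its carbonyl carbon and the C9-C5 double bond drawn trans, with the varied group still on C5.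

Both levels use one set of geometries, optimised at B3LYP-D3(BJ)/def2-SVP; the two barriers have the same kind of zero: the reactant at its lowest located minimum; two barriers that lie 1.0 kcal/mol or less apart count as too close to call; the kind of energy and the medium stay the same throughout: electronic energy, in the gas phase.

At B3LYP-D3(BJ)/def2-SVP the barrier is 25.5 kcal/mol for the trimethylsilyl member and 21.9 kcal/mol for the cyano member; the cyano member's is the lower by 3.6 kcal/mol.

The trimethylsilyl member's barrier stands at 22.9 kcal/mol and the cyano member's at 20.6 kcal/mol at B3LYP-D3(BJ)/def2-TZVP; between the two lies a gap of 2.3 kcal/mol, the cyano member being the lower.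

The change from B3LYP-D3(BJ)/def2-SVP to B3LYP-D3(BJ)/def2-TZVP moves the trimethylsilyl member's barrier by -2.6 kcal/mol and the cyano member's by -1.3 kcal/mol; the gap, the cyano member's barrier less the trimethylsilyl member's, goes from -3.6 kcal/mol to -2.3 kcal/mol: a move of 1.3 kcal/mol.

Among 367 counted pairs that 263 reactions of the class form, the sizes of the moves have these medians: 1.8 kcal/mol for a barrier, 0.3 kcal/mol for a gap; for eight of ten gaps the move is 0.6 kcal/mol or less; 295 of the pairs have a gap that is called at B3LYP-D3(BJ)/def2-SVP: at B3LYP-D3(BJ)/def2-TZVP the order is kept in 290 of these, turned round in none and too close to call in 5; this pair is one of those counted.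

Should a further pair of this class come up, the estimate of the gap at B3LYP-D3(BJ)/def2-TZVP is the gap at B3LYP-D3(BJ)/def2-SVP, to within 0.6 kcal/mol in eight cases of ten; a single barrier is another matter: its median move, 1.8 kcal/mol, is at least twice the gap's, 0.3 kcal/mol; what is counted is what the change of level does to a pair's gap, not the error of either level.

This pair's own move of the gap, 1.3 kcal/mol, lies beyond the 0.6 kcal/mol that covers eight cases of ten; the cyano member has the lower barrier at B3LYP-D3(BJ)/def2-SVP and at B3LYP-D3(BJ)/def2-TZVP alike: the order holds.

How often such an estimate holds was counted on some computed cases of the class; for further cases it may hold less often.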